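Shown only `Nc1nc([c:6]([Cl:4])nc1C(=O)/N=C(\N)NCc1ccc(Cl)c(Cl)c1)N.C[NH:3]C>>C(N/C(N)=N/C(c1c(N)nc([c:6]([NH+:3](C)C)n1)N)=O)c1cc(c(Cl)cc1)Cl.[Cl-:4]`, a forecaster would think first of the charges on the two sides. The drawing shows an attack by a neutral amine on a heteroaryl carbon that carries chlorine. The reactants as drawn are neutral, and the products carry a positive charge on N3 beside a chloride ion.

The forecaster reasoned that no base would be there to take the proton from N3. It reasoned that a full separation of charge would arise with nothing around to receive it. The forecaster judged this the main reason for the height of the barrier. The forecaster thought that the ring nitrogen beside C6 could accept negative charge. It reasoned that the carbonyl group would offer only inductive help. The forecaster argued that the two amino groups would push electrons into the ring and would make C6 a poor electrophile. An addition intermediate should be barely stable, so the forecaster expected a single transition state with the new bond largely formed and chloride departing. It expected C6-N3 there to be somewhat longer than a normal single bond to such a nitrogen. The forecaster expected C6-Cl4 to be strongly stretched because the ring should be unable to hold the charge and chloride would have to take it up. From these arguments the forecaster inferred one figure for the barrier.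

OrbMol v2 (a neural network potential) produced the coordinates and energies. Barriers start from the partners' complex, in gas-phase electronic energy, if nothing else is said. The step carries a 36.8 kcal/mol barrier; the blind guess of 37.0 kcal/mol for the barrier turned out 0.2 kcal/mol too high. For the step as a whole the computation finds a reaction energy of -18.1 kcal/mol between the minima at either end, the products lying together as an ion pair. The path was followed from one starting conformer.

The saddle point itself comes next. GFN2-xTB supplied the Wiberg bond orders and the charges. The substrate has taken up charge at the transition state, and the dimethylamine has given up charge at the saddle point. The two changing bonds there stand at a C6-N3 bond order of 0.48 in the transition structure and a C6-Cl4 bond order of 0.59.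

Now the distances, with the nitrogen side taken up in the product. That structure has C6-N3 measuring 1.46 Å at the product end. The computed saddle point shows a C6-N3 separation of 1.81 Å in the transition structure; the guess of 1.65 Å for C6-N3 was 0.16 Å too short.

On the chlorine side the reactant gives the reference, with C6-Cl4 at 1.75 Å at the path's reactant end. The saddle point shows C6-Cl4 of length 2.06 Å at the saddle; the forecast of 2.20 Å for C6-Cl4 proved 0.14 Å too long. The potential imitates ωB97M-V/def2-TZVPD. The energy of the saddle point was lowered by three tenths of a kcal/mol, to agree with DFT on related steps.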